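`C/[N:4]=[N+:7](\C)[N-:8]C(=O)C(F)(F)F.C[C:9]#[CH:1]>>C[N:4]1[N:7](C)[N:8](C(=O)C(F)(F)F)[C:9](C)=[CH:1]1`

`COC(=O)[N-:8]/[N+:7](C)=[N:4]/C.C[C:9]#[CH:1]>>COC(=O)[N:8]1[N:7](C)[N:4](C)[CH:1]=[C:9]1C`

The two reactions drawn here belong to one class: read from left to right, each is a 1,3-dipolar cycloaddition of an azimine to an alkyne.

The single change between the two structures is the group on N8: the trifluoroacetyl member carries a trifluoroacetyl group there, the methoxycarbonyl member a methoxycarbonyl group, and each is attached to N8 through its carbonyl carbon. Everything else in the drawings is shared. Each azimine is an open chain of three nitrogen atoms, N4, N7 and N8, with one methyl group on N4 and another on N7. N4 and N7 are joined by a double bond, N7 bears the formal positive charge and N8 the formal negative charge. The partner in both reactions is propyne, whose triple bond C1-C9 has a hydrogen on C1 and a methyl group on C9. Two bonds form, N4-C1 and N8-C9, and no bond breaks as drawn. N4-N7 drops to a single bond, and C1-C9 is a double bond in the product. The changed group thus sits directly on an atom that gains a bond, at one end of the nitrogen chain. Each product is a neutral five-membered ring of N4, N7, N8, C9 and C1, with methyl groups on N4, N7 and C9.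

All barriers here are electronic energies in the gas phase; a gap is called only where it is larger than 1.0 kcal/mol; each structure is the one optimised at B3LYP-D3(BJ)/def2-SVP, whatever the level of its energy; the zero of both barriers is the separated molecules.

At M06-2X/def2-TZVP, the trifluoroacetyl member has a barrier of 14.2 kcal/mol and the methoxycarbonyl member one of 12.4 kcal/mol: the methoxycarbonyl member has the lower barrier, by 1.8 kcal/mol.

At ωB97M-V/def2-TZVP the barrier is 12.7 kcal/mol for the trifluoroacetyl member and 12.3 kcal/mol for the methoxycarbonyl member; with 0.4 kcal/mol between the two, the barriers are too close to call.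

Set against M06-2X/def2-TZVP, ωB97M-V/def2-TZVP moves the trifluoroacetyl member's barrier by -1.5 kcal/mol and the methoxycarbonyl member's by -0.1 kcal/mol; taken as the methoxycarbonyl member's barrier less the trifluoroacetyl member's, the gap is -1.8 kcal/mol at M06-2X/def2-TZVP and -0.4 kcal/mol at ωB97M-V/def2-TZVP, a move of 1.4 kcal/mol.

Taking the counted pairs of the class together, 570 pairs of 377 reactions, barriers move by 1.0 kcal/mol in the median, gaps by 0.4 kcal/mol, each taken without its sign; in eight of ten pairs the gap moves by 0.8 kcal/mol at most; where the gap is called at M06-2X/def2-TZVP, in 402 pairs, the order holds at ωB97M-V/def2-TZVP in 358, turns in none and is too close to call in 44; this pair is one of those counted.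

As for a further pair of this class, the gap at M06-2X/def2-TZVP stands for the gap at ωB97M-V/def2-TZVP, give or take 0.8 kcal/mol in eight cases of ten; against a gap's 0.4 kcal/mol, a barrier's own median move is 1.0 kcal/mol: twice as much or more; the 0.8 kcal/mol comes from the spread of the gaps' moves and says nothing of the error of either level.

With 1.4 kcal/mol, the move of this pair's gap lies beyond the allowance of 0.8 kcal/mol; the pair's order, called at M06-2X/def2-TZVP, comes too close to call at ωB97M-V/def2-TZVP.

How often such an estimate holds was counted on some computed cases of the class; for further cases it may hold less often.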